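What happens in the step `CC[c:4]1o[cH:9][cH:8][cH:6]1.NC(=O)[CH:3]=[CH2:7]>>CC[C@:4]12O[C@H:9]([CH:8]=[CH:6]1)[CH2:7][C@H:3]2C(N)=O`, and what do two kinds of calculation give for its barrier and for a next step of its class?

The furan `CC[c:4]1[cH:6][cH:8][cH:9]o1` carries an ethyl group on C4, the ring carbon bonded to the ring oxygen and to C6. C9 is the second ring carbon on that oxygen and bears one hydrogen, and C6 and C8, the two carbons between C4 and C9, bear one hydrogen each. In acrylamide, `[CH2:7]=[CH:3]C(N)=O`, the carbon-carbon double bond runs from C3 to C7: C3 bears the primary amide group and one hydrogen, and C7 is a methylene end with two hydrogens.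

The step drawn here, read from left to right, is a Diels-Alder reaction.

Two bonds form: C4-C3 joins the ethyl-bearing ring carbon to the amide-bearing alkene carbon, and C9-C7 joins the ring carbon with its hydrogen to the methylene end. C3-C7 drops to a single bond. In the furan ring, C4-C6 drops to a single bond, C8-C9 drops to a single bond, and C6-C8 rises to a double bond. The transition state in the calculation is exo, with the amide carbonyl group s-cis to the reacting C3-C7 double bond, and there the reacting atoms C4, C6, C8, C9, C7 and C3 form a ring of six atoms.

The product `CC[C@:4]12[CH:6]=[CH:8][C@H:9]([CH2:7][C@H:3]1C(N)=O)O2` holds a new six-membered carbon ring, bridged by the oxygen between C4 and C9. C4 now bears the ethyl group and four skeleton bonds in all, C3 and C9 each keep one hydrogen, C7 is a methylene link between C3 and C9, and C6 and C8 hold the one remaining carbon-carbon double bond.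

Electronic energies in the gas phase, barriers from the separated molecules; both levels on geometries from B3LYP-D3(BJ)/def2-SVP. 14.2 kcal/mol at B3LYP-D3(BJ)/def2-SVP, 17.8 kcal/mol at B3LYP-D3(BJ)/def2-TZVP: this step's barrier moves by +3.6 kcal/mol between the two. Eight of ten of the 3,831 steps of its class computed alike show a move between +3.3 kcal/mol and +5.1 kcal/mol, with a median of +4.1 kcal/mol: this step lies inside that span. What to allow for on a next step of this class computed alike: 1.0 kcal/mol around the barrier at B3LYP-D3(BJ)/def2-SVP with the class's median added, as in eight of ten or more of these steps. This step's own sum, 18.3 kcal/mol, misses its barrier at B3LYP-D3(BJ)/def2-TZVP by 0.5 kcal/mol: within the allowance.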